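The nitro member: `C[C:4](=O)[O:2]/[C:6](C)=[C:9](/[N+](=O)[O-])[C:7](C(F)(F)F)=[O:8]>>C[C:4](=O)[O:8]/[C:7](C(F)(F)F)=[C:9](/[N+](=O)[O-])[C:6](C)=[O:2]`

The bromo member: `C[C:4](=O)[O:2]/[C:6](C)=[C:9](/Br)[C:7](C(F)(F)F)=[O:8]>>C[C:4](=O)[O:8]/[C:7](C(F)(F)F)=[C:9](/Br)[C:6](C)=[O:2]`

The two reactions drawn here belong to one class: read from left to right, each is a 1,5-shift of an acyl group between the two oxygens of an enol ester of a 1,3-dicarbonyl compound.

The two reactants differ at one position: C9 bears a nitro group in the nitro member and a bromine atom in the bromo member. All other atoms are common to both drawings. In each reactant an acetyl group, with C4 as its carbonyl carbon, is bonded to the enol oxygen O2. O2 is bonded to C6, which also carries a methyl group, and C6 is joined by a double bond to C9. C9 is bonded to C7, a ketone carbon that bears the trifluoromethyl group and has O8 as its carbonyl oxygen.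

In both members O8-C4 forms and O2-C4 breaks. C7-C9 rises to a double bond and C6-O2 rises to a double bond. O8-C7 drops to a single bond and C9-C6 drops to a single bond.

The varied group stands on C9, the middle atom of the five-atom chain O2, C6, C9, C7, O8. C9 is an end of neither O8-C4 nor O2-C4; it is next to C6 and C7, the atoms that carry the two oxygens.

Each product is again an enol ester: the acetyl group is bonded to O8, C7 is the enol carbon bearing the trifluoromethyl group, and C6 is a ketone carbon bearing the methyl group, with O2 as its carbonyl oxygen.

Both media are asked on one set of geometries, optimised in the gas phase; the two barriers have one kind of zero: the reactant at its lowest located minimum; every barrier below is an electronic energy at B3LYP-D3(BJ)/def2-SVP; which barrier is the lower is said only for gaps over 1.0 kcal/mol.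

In the gas phase one finds a barrier of 12.0 kcal/mol for the nitro member and of 13.4 kcal/mol for the bromo member; the gap is 1.4 kcal/mol, and the lower barrier is the nitro member's.

The nitro member's barrier stands at 12.3 kcal/mol and the bromo member's at 14.0 kcal/mol in a conductor-like polarizable continuum model of toluene; the nitro member's is the lower by 1.7 kcal/mol.

The change from the gas phase to the conductor-like model of toluene moves the nitro member's barrier by +0.3 kcal/mol and the bromo member's by +0.6 kcal/mol; the gap, the bromo member's barrier less the nitro member's, goes from +1.4 kcal/mol to +1.7 kcal/mol: a move of 0.3 kcal/mol.

Among 311 counted pairs that 235 reactions of the class form, 0.3 kcal/mol is the median size of a barrier's move and 0.2 kcal/mol that of a gap's; eight of ten gaps move by 0.5 kcal/mol or less; 175 of the pairs have a gap that is called in the gas phase: in the conductor-like model of toluene the order is kept in 158 of these, turned round in none and too close to call in 17; this pair is among those counted.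

Where a further pair of the class comes in, the gap in the gas phase carries over to the conductor-like model of toluene as it is, within 0.5 kcal/mol in eight cases of ten; against a gap's 0.2 kcal/mol, a barrier's own median move is 0.3 kcal/mol: more, but not twice as much; the 0.5 kcal/mol comes from the spread of the gaps' moves and holds nothing of the error of the continuum model.

With 0.3 kcal/mol, the move of this pair's gap lies within the 0.5 kcal/mol that eight of ten keep; the pair's order holds: the nitro member has the lower barrier in the gas phase and in the conductor-like model of toluene.

How often such an estimate holds was counted on some computed cases of the class; for further cases it may hold less often.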